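`[cH:5]1[cH:6][n:10][n:4][cH:3][n:11]1.COB(OC)/[CH:9]=[CH:7]/C>>COB(OC)[C@@H:9]1[C@H:3]2[N:4]=[N:10][C@H:6]([CH:5]=[N:11]2)[C@H:7]1C`

`[cH:5]1[cH:6][n:10][n:4][cH:3][n:11]1.C/[CH:7]=[CH:9]/Sc1ccccc1>>C[C@H:7]1[C@@H:6]2[CH:5]=[N:11][C@@H:3]([N:4]=[N:10]2)[C@@H:9]1Sc1ccccc1`

Read from left to right, both reactions drawn here are of one class: each is a Diels-Alder reaction of an azine with an alkene or allene.

What stays the same in both: the azine, the alkene's carbon frame, and every bond change. The azine is a six-membered ring of three carbons and three nitrogens. Going round it: C3, N4, N10, C6, C5, N11, so N4 and N10 are neighbours, N11 stands alone between C3 and C5, and C3 and C6 sit opposite each other. The alkene partner has its double bond between C7 and C9, with a methyl group on C7 and the two substituents drawn trans.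

Two bonds form in each reaction: C6-C7 and C3-C9. No bond is drawn as breaking outright. C7-C9 drops to a single bond. N10-N4 rises to a double bond, and so does C5-N11. C6-N10, N4-C3, C5-C6 and C3-N11 each drop to a single bond.

The one change is the group on C9. In the dimethoxyboryl member, C9 carries a boron atom bearing two methoxy groups; in the phenylthio member, it carries a sulfur atom bearing a phenyl ring. Either way, the group is attached directly to a carbon that takes on a new bond.

Each product is a bicyclic cage with C3 and C6 as bridgeheads, linked by three two-atom bridges: N4-N10, C5-N11 and C7-C9.

Both members' barriers are counted from the separated molecules; the geometries come from B3LYP-D3(BJ)/def2-SVP for both kinds of energy, the harmonic frequencies from the same level; no lower barrier is named where the two lie within 1.0 kcal/mol; the level B3LYP-D3(BJ)/def2-SVP and the gas phase apply to every barrier here; for the free energies every molecule counts as an ideal gas at 1 atm and 298.15 K; the free energy, unlike the electronic energy, counts that two separate molecules give up free motion to reach one saddle point.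

The dimethoxyboryl member's barrier stands at 13.3 kcal/mol and the phenylthio member's at 17.2 kcal/mol in electronic energy: the dimethoxyboryl member has the lower barrier, by 3.9 kcal/mol.

For the dimethoxyboryl member the barrier in free energy is 29.0 kcal/mol, for the phenylthio member it is 33.1 kcal/mol, a gap of 4.1 kcal/mol with the dimethoxyboryl member as the lower.

Between electronic energy and free energy the two barriers move by +15.7 kcal/mol (the dimethoxyboryl member) and +15.9 kcal/mol (the phenylthio member); taken as the phenylthio member's barrier less the dimethoxyboryl member's, the gap is +3.9 kcal/mol in electronic energy and +4.1 kcal/mol in free energy, a move of 0.2 kcal/mol.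

Over 319 counted pairs, made of 277 reactions of this class, a barrier's move has a median size of 15.9 kcal/mol, a gap's move one of 0.6 kcal/mol, and eight of ten gaps move by no more than 1.1 kcal/mol; taken over the 193 pairs whose gap is called in electronic energy: the same order in free energy in 157, the other order in none, too close to call in 36; the class's count takes in this pair too.

As for a further pair of this class, the gap in electronic energy carries over to free energy as it is, within 1.1 kcal/mol in eight cases of ten; a barrier by itself moves by 15.9 kcal/mol in the median, at least twice as far as a gap (0.6 kcal/mol); these numbers are on the change of the kind of energy alone, not on how true the harmonic treatment is.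

This pair's gap moves by 0.2 kcal/mol, within the allowance of 1.1 kcal/mol; and the order stands: the lower barrier is the dimethoxyboryl member's in electronic energy and in free energy.

How often such an estimate holds was counted on some computed cases of the class; for further cases it may hold less often.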